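`CO[C:8](=[O:1])[N-:2][N+:5]#[C:3]c1ccc(C#N)cc1>>CO[c:8]1[o:1][c:3](-c2ccc(C#N)cc2)[n:5][n:2]1`

`CO[C:8](=[O:1])[N-:2][N+:5]#[C:3]c1ccc(C(F)(F)F)cc1>>CO[c:8]1[o:1][c:3](-c2ccc(C(F)(F)F)cc2)[n:5][n:2]1`

Read from left to right, both reactions drawn here are of one class: each is a ring closure of an N-acyl nitrile imine to a 1,3,4-oxadiazole.

Same in the 4-cyanophenyl member and the 4-(trifluoromethyl)phenyl member: the whole reacting chain. Each starts as an open-chain molecule with a methoxy group on the carbonyl carbon C8, whose oxygen is O1. C8 is bonded to N2, N2 to N5, and N5 to C3 by a triple bond. Formal charges as drawn: minus on N2, plus on N5.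

One new bond to note: C3-O1 forms, the carbonyl oxygen closing onto the far end of the chain. Nothing on the drawing breaks. Redrawing the product with localised bonds, C8-O1 drops to a single bond, N2-C8 rises to a double bond, and C3-N5, triple on the left, is double on the right.

The one change between the members sits on the phenyl ring attached to C3: a cyano group in the 4-cyanophenyl member, a trifluoromethyl group in the 4-(trifluoromethyl)phenyl member. The phenyl ring is bonded directly to C3, an atom that gains a bond. The varied group stands further off, on the ring carbon across from the one attached to C3, on no reacting atom and next to none.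

Products: a neutral five-membered ring of one oxygen, two nitrogens and two carbons. Going round, its atoms are O1, C3, N5, N2, C8, with the methoxy group kept on C8 and the aryl group kept on C3.

For either member a barrier is the height above the reactant at its lowest located minimum; gaps of 1.0 kcal/mol or less are left uncalled; the barriers are told in electronic energy, in the gas phase; one set of geometries, from B3LYP-D3(BJ)/def2-SVP, serves both levels.

At B3LYP/def2-SVP the calculation gives 12.6 kcal/mol for the 4-cyanophenyl member and 10.5 kcal/mol for the 4-(trifluoromethyl)phenyl member; the 4-(trifluoromethyl)phenyl member's is the lower by 2.1 kcal/mol.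

For the 4-cyanophenyl member the barrier at B3LYP-D3(BJ)/def2-SVP is 11.1 kcal/mol, for the 4-(trifluoromethyl)phenyl member it is 9.2 kcal/mol, a gap of 1.9 kcal/mol with the 4-(trifluoromethyl)phenyl member as the lower.

The 4-cyanophenyl member's barrier moves by -1.5 kcal/mol from B3LYP/def2-SVP to B3LYP-D3(BJ)/def2-SVP, the 4-(trifluoromethyl)phenyl member's by -1.3 kcal/mol; with its sign, as the 4-(trifluoromethyl)phenyl member's barrier less the 4-cyanophenyl member's, the gap reads -2.1 kcal/mol and then -1.9 kcal/mol: a move of 0.2 kcal/mol.

With 56 pairs of 53 reactions of this class counted, the sizes of the moves have these medians: 1.3 kcal/mol for a barrier, 0.2 kcal/mol for a gap; for eight of ten gaps the move is 0.4 kcal/mol or less; the order that is called at B3LYP/def2-SVP, in 28 pairs, stands at B3LYP-D3(BJ)/def2-SVP in 28, is turned round in none and is too close to call in none; this pair is one of those counted.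

Turning to a further pair of the class, take the gap at B3LYP/def2-SVP as the estimate of the gap at B3LYP-D3(BJ)/def2-SVP, usually to within 0.4 kcal/mol; a barrier by itself moves by 1.3 kcal/mol in the median, at least twice as far as a gap (0.2 kcal/mol); what is counted is how the change of level carries through a pair, not the error of either level.

For this pair the gap's move is 0.2 kcal/mol: within the 0.4 kcal/mol of eight in ten; the pair's order holds: the 4-(trifluoromethyl)phenyl member has the lower barrier at B3LYP/def2-SVP and at B3LYP-D3(BJ)/def2-SVP.

How often such an estimate holds was counted on some computed cases of the class; for further cases it may hold less often.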